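`CC(=O)[C@@H:7]1[C:3](=O)[O:2][C:9]1=C(C)C`

Start with the bonds to be broken and made, by their labels: look for C7-C3, O2-C9, C7-C9 and C3-O2 in this drawing, `CC(=O)[C@@H:7]1[C:3](=O)[O:2][C:9]1=C(C)C>>CC(=O)[CH:7]=[C:9]=C(C)C.O=[C:3]=[O:2]`. The step drawn here, read from left to right, is a loss of carbon dioxide from a 4-alkylidene beta-lactone to an allene. What is the molecule on the left? It is a four-membered ring of three carbons and one oxygen, and one of the ring carbons bears a carbonyl oxygen. That carbon is C3, bonded to C7 and to the ring oxygen O2. On its other side O2 is bonded to C9, and C9 is joined to C7 by a single bond. What sits at the reacting atoms? C7 carries one hydrogen and an acetyl group, and it is a stereocentre as drawn. C9 carries a double bond to a carbon bearing two methyl groups. On the right you find two molecules. One is carbon dioxide, built from C3, O2 and the carbonyl oxygen of the ring. The other is the allene, a ketone with C9 as its central carbon and C7 as the end next to the acetyl group. Which bonds are gone? C7-C3 breaks and O2-C9 breaks. And what is new? C7-C9 rises to a double bond, and C3-O2 rises to a double bond.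

By reaction energy is meant the difference between the separate, relaxed molecules of the two sides; the energies are electronic, in the gas phase; the two levels differ in how the energy is computed, not in the structures: the geometries are those of B3LYP-D3(BJ)/def2-SVP. This step's reaction energy is -2.5 kcal/mol at B3LYP-D3(BJ)/def2-SVP and -10.0 kcal/mol at B3LYP-D3(BJ)/def2-TZVP, a shift of -7.5 kcal/mol. Among the 60 steps counted for this class, the shift has its median at -6.2 kcal/mol; -7.3 kcal/mol to -5.8 kcal/mol holds eight of ten; among those counted, this step lies under that span. For a further step in this class, the estimate of the reaction energy at B3LYP-D3(BJ)/def2-TZVP is the value at B3LYP-D3(BJ)/def2-SVP less 6.2 kcal/mol, give or take 1.1 kcal/mol, as far as that span reaches from the median; the margin tells how well the one level can stand in for the other in this class, not how accurate either is. For this step the rule yields -2.5 kcal/mol less 6.2 kcal/mol, that is -8.7 kcal/mol; at B3LYP-D3(BJ)/def2-TZVP the calculation gives -10.0 kcal/mol; the difference, 1.3 kcal/mol, is outside the margin.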